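Look at the drawing before anything else: `C[C:9]([CH:1]=[CH2:3])=[CH2:8].C/[N:4]=[CH:6]/C1OCCO1>>C[C:9]1=[CH:1][CH2:3][N:4](C)[C@H:6](C2OCCO2)[CH2:8]1`. The diene `[CH2:3]=[CH:1][C:9](=[CH2:8])C` carries a methyl group on C9, and the imine `C/[N:4]=[CH:6]/C1OCCO1` carries a methyl group on N4. On C6 of that imine stands a 1,3-dioxolan-2-yl group, a carbon between two ring oxygens. Now swap it: the partner `C/[N:4]=[CH:6]/C1CC1` has a cyclopropyl group at the same place. Which bonds must form? C8-C6 and C3-N4, and at the transition state the reacting atoms make a ring of six atoms, endo in both members. You see that the change stands directly on C6, an atom that gains a bond.

What would you expect from this alone? The forecaster reasoned that an imine of this kind would be a sluggish partner for the diene. It thought the outcome would hang on how low the imine could push its empty orbital. The two oxygens were expected to pull electron density away from C6 and lower that orbital. The cyclopropyl group was expected to donate into C6 and raise it. The forecaster concluded that the 1,3-dioxolan-2-yl member would have the lower barrier, and it guessed a size for the gap.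

The setting, unless another is named: electronic energy, ωB97M-V/def2-TZVP//B3LYP-D3(BJ)/def2-SVP, the gas phase, with a barrier measured from the separated molecules. The blind forecast that the 1,3-dioxolan-2-yl member would have the lower barrier holds: the barrier in electronic energy above the separated molecules at ωB97M-V/def2-TZVP//B3LYP-D3(BJ)/def2-SVP in the gas phase for the cyclopropyl member, 27.9 kcal/mol, is higher than that for the 1,3-dioxolan-2-yl member, 25.2 kcal/mol. As for the size, the blind forecast of 2.5 kcal/mol for the gap by which the 1,3-dioxolan-2-yl member would lie below the other, both barriers taken in electronic energy above the separated molecules at ωB97M-V/def2-TZVP//B3LYP-D3(BJ)/def2-SVP in the gas phase, came out 0.2 kcal/mol too small, which counts as a hit.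

What has the one group done, then? From one member to the other, the barrier in electronic energy above the separated molecules at ωB97M-V/def2-TZVP//B3LYP-D3(BJ)/def2-SVP in the gas phase of the cyclopropyl member lies 2.7 kcal/mol above that of the 1,3-dioxolan-2-yl member.

Now go to the transition states. The changed group stands on C6. Which bond do you ask about now? C8-C6, the new bond at that carbon. C8-C6 at the transition state of the cyclopropyl member, 2.22 Å, is longer than that bond at the transition state of the 1,3-dioxolan-2-yl member, 2.12 Å. Then turn to the new bond at the other end, C3-N4: C3-N4 at the transition state of the cyclopropyl member, 2.02 Å, is shorter than that bond at the transition state of the 1,3-dioxolan-2-yl member, 2.15 Å.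

How far have the bonds come, and how evenly? Bond orders are Wiberg bond orders in the IAO basis, at B3LYP-D3(BJ)/def2-SVP. The two members are about the same in the mean share of their change in bond order that the two forming bonds have made and the synchronicity, all at the transition state.

Where does the step end? C9-C1 rises to a double bond, while C1-C3, C8-C9 and N4-C6 drop to single bonds, and the ring closes, giving `CC1=CCN(C)[C@H](C2OCCO2)C1` in one member and `CC1=CCN(C)[C@@H](C2CC2)C1` in the other. The reaction energy in electronic energy between the separate, relaxed molecules of the two sides at ωB97M-V/def2-TZVP//B3LYP-D3(BJ)/def2-SVP in the gas phase for the cyclopropyl member, -33.1 kcal/mol, is higher than that for the 1,3-dioxolan-2-yl member, -35.6 kcal/mol. Here is a second pair of barriers for you to set beside the first: the barrier in electronic energy above the separated molecules at B3LYP-D3(BJ)/def2-SVP in the gas phase for the 1,3-dioxolan-2-yl member, 17.0 kcal/mol, is lower than that for the cyclopropyl member, 21.9 kcal/mol.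

Does the C8-C6 distance at the transition state go along with the barrier here? In this pair the lower barrier in electronic energy above the separated molecules at ωB97M-V/def2-TZVP//B3LYP-D3(BJ)/def2-SVP in the gas phase goes with the shorter C8-C6 distance at the transition state.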